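`COC(=O)[CH2:6][CH2:8][S@:1](C)=[O:4]`

Bonds H6-O4, H6-C6 and C8-S1 are the ones to be made and broken in `COC(=O)[CH2:6][CH2:8][S@:1](C)=[O:4]>>COC(=O)[CH:6]=[CH2:8].C[S:1][OH:4]`. The step drawn here, read from left to right, is a sulfoxide syn elimination. The reactant `COC(=O)[CH2:6][CH2:8][S@:1](C)=[O:4]` is a methyl ester with a two-carbon chain on its carbonyl carbon: C6 stands next to the carbonyl group and carries H6, and C8 links C6 to the sulfinyl sulfur S1. S1 is drawn as a stereocentre and bears a methyl group and the oxygen O4. H6 passes from C6 to O4: H6-C6 breaks and H6-O4 forms. C8-S1 breaks, and C6-C8 rises to a double bond. One product, `[CH2:8]=[CH:6]C(=O)OC`, is methyl acrylate, whose new double bond stands next to the carbonyl group and ends in a methylene group at C8. The other, `C[S:1][OH:4]`, is methanesulfenic acid, in which S1 bears the methyl group and a single bond to O4, and O4 carries the former H6. A barrier is counted from the reactant at its lowest located minimum; the level is B3LYP-D3(BJ)/def2-SVP throughout, and the kind of energy is electronic; the geometries are those optimised in the gas phase, and a solvent model enters by single-point energies on them. For this step the calculation gives a barrier of 16.1 kcal/mol in the gas phase and of 18.2 kcal/mol in a conductor-like polarizable continuum model of acetonitrile, and the shift is +2.1 kcal/mol. Looking at all 106 counted steps of this class, this change of medium moves the barrier by +2.0 kcal/mol in the median; +0.8 kcal/mol to +3.0 kcal/mol covers eight of ten steps; this step, itself counted, lies within that span. With a further step of the class in view, to get the barrier in the conductor-like model of acetonitrile, add 2.0 kcal/mol to the one in the gas phase; the margin on that is 1.2 kcal/mol, the farthest that the span runs from its median; the margin speaks of the shift alone and leaves open whether the continuum model is right; the margin of this class is larger than half of its median shift (1.2 kcal/mol against 2.0 kcal/mol): in eight of ten counted steps the barrier shifts the same way, by +0.8 kcal/mol at one end and +3.0 kcal/mol at the other. Carried out on this step, the rule gives 16.1 kcal/mol plus 2.0 kcal/mol, that is 18.1 kcal/mol, while the conductor-like model of acetonitrile gives 18.2 kcal/mol; the two lie 0.1 kcal/mol apart, inside the margin; with nothing added the gap would be 2.1 kcal/mol. A basis as small as def2-SVP describes oxidised sulfur poorly. On the same geometries the more reliable ωB97M-V/def2-TZVP gives this step a gas-phase barrier of 25.3 kcal/mol.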